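Student: How high is the barrier for splitting `[H]/N=C(\C=C)C(C)C=O` into `CC=C=N` and `C=CC=O`, and what does the transition state look like?

Tutor: Let us take it the way a forecaster took it who had only the drawings. The forecaster pictured the formyl group shifting from one carbon to another inside a four-centre array while the molecule divides. The forecaster reasoned that such a transposition of a carbon substituent is unfavourable in orbital terms, so a costly saddle point was expected. The forecaster thought that the pi system and the oxygen lone pair of the formyl group would ease the shift somewhat. It reasoned that the imine nitrogen and the methyl group would help the emerging cumulene, though the cumulene itself was expected to be costly. On geometry, the forecaster expected both partial bonds to the formyl carbon to be stretched to a like degree, with the breaking one expected to be the longer of the two. The forecaster argued that the new bond should already be developed before the fragments can separate. The forecaster judged that the transition state would be central, because it pictured the vinyl carbon as still partly held while the new bond is partly made.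

Now read the drawings yourself, with the labels of `[H]/N=[C:6](\[CH:9]=C)[CH:3](C)[CH:7]=O>>C[CH:3]=[C:6]=N.C=[CH:9][CH:7]=O`. In the reactant C6 is the imine carbon. It carries the vinyl carbon C9 and the carbon C3, and C3 carries a methyl group and the formyl carbon C7. In the products C7 sits on C9, and C3 and C6 belong to the other molecule. So C7-C9 forms, C3-C7 breaks and C6-C9 breaks, and C3-C6 rises to a double bond. The four reacting atoms C3, C6, C9 and C7 make up a ring of four atoms at the saddle point.

What are the distances in that ring? The calculation gives 1.71 Å for C7-C9 and 1.65 Å for C3-C7 and 2.09 Å for C6-C9 at the transition state. Around the formyl carbon, C3-C7 at the transition state, 1.65 Å, is shorter than C7-C9, 1.71 Å. So the forecaster's guess that the breaking bond would be the longer of the two does not hold.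

How far has each bond changed? A word on terms comes here: by bond order is meant the Wiberg bond order in the IAO basis, by charge the IAO charge, at B3LYP-D3(BJ)/def2-SVP on the data set's geometries. The calculation then finds that C7-C9 has made 66% of its change in bond order at the transition state, and that C3-C7 has made 21% of its change in bond order. For the bond to the vinyl carbon, C6-C9 has made 70% of its change in bond order. The calculation also shows C3-C6 with a bond order of 1.10. Over the whole ring, the three forming and breaking bonds have made 53% of their change in bond order on average.

Next the energies, and their convention: unless something else is named, an energy here is an electronic energy at B3LYP-D3/TZVP in the gas phase, and a barrier is counted from the reactant as the data set optimised it on its own. The energies are the RGD1 data set's own, at B3LYP-D3/TZVP; the set assigned the saddle point to this reaction with a trained classifier and reports no path followed from it at a DFT level; bond orders and charges are ours, at B3LYP-D3(BJ)/def2-SVP on the data set's geometries. For the climb the calculation gives a barrier of 80.6 kcal/mol in electronic energy at B3LYP-D3/TZVP in the gas phase (above the reactant as the data set optimised it on its own). Between the two sides it gives a reaction energy of 27.0 kcal/mol in electronic energy at B3LYP-D3/TZVP in the gas phase (between the molecules of the two sides, each as the data set optimised it on its own). For the back reaction it gives a 53.7 kcal/mol reverse barrier in electronic energy at B3LYP-D3/TZVP in the gas phase (above the separate products, each as the data set optimised it on its own).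

That leaves the guesses, one at a time. On the height: the blind forecast of 58.0 kcal/mol for the barrier in electronic energy at B3LYP-D3/TZVP in the gas phase (above the reactant as the data set optimised it on its own) came out 22.6 kcal/mol too low. On the new bond: the blind forecast of 2.05 Å for C7-C9 at the transition state came out 0.34 Å too long. On the breaking bond of the formyl carbon: the forecast of 2.15 Å for C3-C7 came out 0.50 Å too long. On the character of the saddle point: the blind forecast that the transition state would be central holds: this is a central transition state.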